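Reactant end of the path, every bond still as drawn. The step in full: `CC[C:7]1=[CH:8][CH2:5][C:3](=O)[O:6][C@@H:9]1c1ccccc1>>CC/[C:7]([CH:8]=[CH2:5])=[CH:9]\c1ccccc1.O=[C:3]=[O:6]`. The reactant, `CCC1=CCC(=O)O[C@@H]1c1ccccc1`, is one six-membered ring of five carbons and one oxygen, with an ethyl group and a phenyl group on it. The products are the open-chain diene `C=C/C(=C/c1ccccc1)CC` and carbon dioxide, `O=C=O`. As drawn, from left to right, this step is a retro-hetero-Diels-Alder loss of carbon dioxide from a 3,6-dihydro-2-pyranone to a diene.

Walking round the ring by its labels, for my own later use: C3 is the carbonyl carbon, bonded to its carbonyl oxygen, to the ring oxygen O6 and to C5. C5 is a methylene carbon between C3 and C8. C8 carries one hydrogen and is double-bonded to C7. C7 carries the ethyl group and is bonded to C9. C9 is bonded to O6 and carries the phenyl group and one hydrogen, and it is the one stereocentre of the reactant.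

The bonds that change all lie inside the ring. Two bonds break: C5-C3 breaks, parting the methylene carbon from the carbonyl carbon, and C9-O6 breaks, parting the ring oxygen from the carbon with the phenyl group. At C9-O6 the carbon end bears the phenyl group and stands next to C7, which bears the ethyl group. At C5-C3 the carbon ends are the methylene carbon and the carbonyl carbon.

C3 departs with O6 and the carbonyl oxygen as carbon dioxide: O6-C3 rises to a double bond, and C3 ends with two double bonds to oxygen. Along the carbon chain, C8-C7 drops to a single bond, C5-C8 rises to a double bond and C7-C9 rises to a double bond. The four carbons C5, C8, C7 and C9 then make up the diene: C5 is its terminal methylene, C8 has its one hydrogen, C7 has the ethyl group, and C9, at the other terminus, has the phenyl group and its one hydrogen. Every atom of the reactant ends up in one of the two products.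

A bond's progress is the share made of its change in Wiberg bond order from end to end of the path; the energies, electronic, in the gas phase, at B3LYP-D3(BJ)/def2-SVP, count from the minimum at the reactant end of the path. 34.5 kcal/mol is the barrier, -1.0 kcal/mol the reaction energy. At the saddle point C5-C3 measures 1.73 Å (bond order 0.65) and C9-O6 measures 2.24 Å (bond order 0.24). 53%: so far, on the mean, the two breaking bonds have come at the saddle point; over 409 steps of the class, computed alike, the median is 53%, and the middle eight tenths run from 50% to 56%: this step lies inside that span. Halved at the median of their reaction energies, -0.4 kcal/mol, these steps show a median of 53% at the saddle points of the half with the lower reaction energies and of 54% in the other half: within a point of each other: in this class the two halves do not part; this step is of the half with the lower reaction energies. Three classes, computed alike and ordered by their median reaction energies, each with that median and, behind it, the median of how far the bonds have come at its saddle points: a Diels-Alder reaction, 3,848 steps: -34.9 kcal/mol, 35%; a [2+2] cycloaddition of two ketenes to a 4-alkylidene beta-lactone (the diketene type), 251 steps: -30.8 kcal/mol, 33%; this step's class, 409 steps: -0.4 kcal/mol, 53%. In 0 of every 100 steps of this step's class the bond that stands in C5-C3's place is further along at the saddle point than the one in C9-O6's, in 100 the other way round; in 0 the two are level or no call can be made; in this step C9-O6 is the further along. Within 3 points of the median of this step's class: there lie eight of ten or more of its steps, and so much a next step of the class has to allow for. With the geometries unchanged, a better level, ωB97M-V/def2-TZVP, gives this step a barrier of 41.6 kcal/mol.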